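`C[C:1](C#N)=[N+:8]=[N-:7].FC(F)(F)[N:3]=[CH2:5]`

A methyl group and a cyano group sit on C1 of the diazo compound, and a trifluoromethyl group sits on N3 of the imine, whose other reacting atom, C5, is a methylene end: `C[C:1](C#N)=[N+:8]=[N-:7].FC(F)(F)[N:3]=[CH2:5]>>C[C@:1]1(C#N)[N:8]=[N:7][N:3](C(F)(F)F)[CH2:5]1`. The step drawn here, read from left to right, is a 1,3-dipolar cycloaddition of a diazo compound to an imine.

What are the two molecules on the left? In `C[C:1](C#N)=[N+:8]=[N-:7]`, C1 is doubly bonded to N8 and N8 is doubly bonded to N7, with a formal positive charge on N8 and a formal negative charge on the terminal N7. In `FC(F)(F)[N:3]=[CH2:5]`, C5 is doubly bonded to N3.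

What stands on the right? The one product, `C[C@:1]1(C#N)[N:8]=[N:7][N:3](C(F)(F)F)[CH2:5]1`, is a five-membered ring of two carbons and three nitrogens, in the sequence C1, N8, N7, N3, C5, with a double bond between N8 and N7 and no formal charge on any atom.

Which bonds are new? Two bonds form: C1-C5 joins the two carbons, and N7-N3 joins the two nitrogen ends. C1-N8 drops to a single bond, and C5-N3 drops to a single bond.

What does C1 carry on the product side? It has four different neighbours: the methyl group, the cyano group, N8 and C5. The product is drawn as a single stereoisomer.

One set of geometries, optimised at B3LYP-D3(BJ)/def2-SVP, serves both levels; by reaction energy is meant the difference between the separate, relaxed molecules of the two sides; all energies are electronic energies in the gas phase. At B3LYP-D3(BJ)/def2-SVP this step's reaction energy is -21.5 kcal/mol; at B3LYP-D3(BJ)/def2-TZVP it is -16.0 kcal/mol: a shift of +5.5 kcal/mol. Over 68 counted steps of this class, the shift has a median of +6.8 kcal/mol, eight of ten from +5.6 kcal/mol to +8.4 kcal/mol; among those counted, this step lies under that span. With a further step of this class in hand, the reaction energy at B3LYP-D3(BJ)/def2-TZVP is estimated as the one at B3LYP-D3(BJ)/def2-SVP plus 6.8 kcal/mol, usually to within 1.6 kcal/mol (how far that span reaches from its median); the margin is on the shift between the two levels alone, not on how accurate either level is. For this step the rule yields -21.5 kcal/mol plus 6.8 kcal/mol, that is -14.7 kcal/mol; the calculation at B3LYP-D3(BJ)/def2-TZVP has -16.0 kcal/mol, a gap of 1.3 kcal/mol, inside the margin; since the margin is the span's longer side, a step beyond the end nearer the median can still lie inside it.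

How often such an estimate holds was counted on some computed cases of the class; for further cases it may hold less often.

B3LYP-D3(BJ)/def2-TZVP puts this step's reaction energy too high: on the same geometries ωB97M-V/def2-TZVP gives -25.9 kcal/mol.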